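Which bonds change in this step, and what does the calculation make of it?

Read from `C[C:8]#[N+:3][C-:4](c1ccncc1)[CH:10]=[C:6](C)[CH3:1]>>C/[CH:8]=[N:3]/[C:4](c1ccncc1)=[CH:10]\[C:6](C)=[CH2:1]`, the bond to make is H1-C8 and the bond to break is H1-C1.

As drawn, from left to right, this step is a [1,6] shift of hydrogen from a methyl group, cis to the dipole on the far carbon of the vinyl group, to the nitrile carbon of a C-vinyl nitrile ylide, giving a 2-azatriene.

On the left stands the ylide, an open chain with a positive formal charge on N3 and a negative formal charge on C4. H1 starts on C1, one of the two methyl groups on C6. Its new partner is C8, the nitrile carbon, which bears a methyl group and, on the left, carries no hydrogen. C4 bears a pyridine ring, joined through the ring carbon opposite the ring nitrogen. Losing H1 turns C1 into a methylene end, and C1-C6 rises to a double bond. C6-C10 drops to a single bond, and C10-C4 rises to a double bond. The triple bond at C8 is drawn as a double bond to N3 on the right, where C8 now carries the former H1. On that side stands the azatriene, an uncharged chain as drawn, with its three double bonds alternating with single bonds from C1 to C8.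

The level is B3LYP-D3(BJ)/def2-SVP in the gas phase, for geometries and harmonic frequencies too; throughout this class one molecule becomes another; both reaction energies are differences between the reactant and the product, each at its lowest located minimum, product side less reactant side; free energies are for ideal gases at 298.15 K, each species at 1 atm; the entropy term of a correction is minus that temperature times the change of entropy, so a loss of entropy gives it a plus sign.

This step's reaction energy is -17.8 kcal/mol in electronic energy and -16.0 kcal/mol in free energy: a correction of +1.8 kcal/mol.

The number of molecules stays the same, so translation and nearly all rotation carry over: the entropy term alone comes to +1.3 kcal/mol; zero-point energy and thermal enthalpy make up the other +0.5 kcal/mol of the correction.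

Across all classes, over 17,607 computed steps in which one molecule becomes another (none larger than 26 non-hydrogen atoms), +0.1 kcal/mol is the median correction, and from -1.6 kcal/mol to +3.1 kcal/mol lie four in five; a step of an unknown class can go by the rule by the count of molecules: its electronic reaction energy alone, with a margin of 3.0 kcal/mol.

+2.2 kcal/mol is the median correction of 166 counted steps of this one class; four in five of them lie from +1.3 kcal/mol to +3.2 kcal/mol; the step told here stands inside that range.

On a further step of the class the estimate of the reaction energy in free energy is its electronic reaction energy plus 2.2 kcal/mol, with a margin of 1.0 kcal/mol, and at least four in five of the counted corrections lie that near the median; it is the correction's spread that the margin measures: how accurate the reaction energy is at this level is another matter.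

Worked on this step, the rule by the count of molecules keeps -17.8 kcal/mol; the calculation has -16.0 kcal/mol; the two lie 1.8 kcal/mol apart, inside the count's margin of 3.0 kcal/mol.

With the class's median instead, -17.8 kcal/mol plus 2.2 kcal/mol makes -15.6 kcal/mol, 0.4 kcal/mol away from the computed -16.0 kcal/mol, inside the class's margin of 1.0 kcal/mol; here the class's rule comes nearer.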